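`[CH:2]#[N+:9][O-:7].COC(=O)[C:6]1=[CH:1]CCC1=O`

The ring in which the bonds change has five atoms at the transition state: C2, N9 and O7 come from one molecule, C6 and C1 from the other. The first molecule is `[CH:2]#[N+:9][O-:7]`, an unbranched chain of carbon, nitrogen and oxygen. C2 carries one hydrogen and no other group and is joined to N9 by a triple bond; N9 bears a formal positive charge, and O7, at the end of the chain, a formal negative charge. The second molecule is `COC(=O)[C:6]1=[CH:1]CCC1=O`. It is built on a five-membered carbon ring that holds one carbon-carbon double bond and one ketone group. The double bond joins C6 and C1. C6 carries the methyl ester group, and its other neighbour in the ring is the ketone carbon. C1 carries one hydrogen, and its other neighbour in the ring is a methylene group; a second methylene group links that one to the ketone carbon. In this one step, the new bonds C2-C1 and O7-C6 form, C1-C6 drops to a single bond, and C2-N9 drops to a double bond. The product is `COC(=O)[C@:6]12C(=O)CC[C@H:1]1[CH:2]=[N:9][O:7]2`. It has two five-membered rings that share one carbon-carbon bond. One is the original carbon ring, which keeps its ketone group and both methylene groups. The other is new and contains one oxygen and one nitrogen. In the product, C6 carries the ester group, O7, the ketone carbon and C1, and has no hydrogen. C1 keeps its hydrogen and is bonded to C2, C6 and the methylene group. C2 keeps its hydrogen and is double-bonded to N9, which is bonded to O7.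

31 reactions that we have computed ourselves make up a card of this reaction's class: each, as drawn, a 1,3-dipolar cycloaddition of a nitrile oxide to an alkene, each with a path that joins its two ends; all of them pair a nitrile oxide with a cyclic enone, and have 13 to 17 non-hydrogen atoms in all. Energies are electronic energies at ωB97M-V/def2-TZVP//B3LYP-D3(BJ)/def2-SVP in the gas phase; a barrier counts from the separated molecules. The card's median barrier is 11.9 kcal/mol, and eight of ten of its barriers lie between 7.8 kcal/mol and 14.8 kcal/mol. Tried on its own members, each left out in turn, the median of the others misses the calculated barrier by 2.2 kcal/mol on the mean; 58% of these estimates lie within two kcal/mol. The card's estimate for this reaction, made without it, comes to 11.7 kcal/mol. The calculation gives a barrier of 13.4 kcal/mol. This barrier lies inside the span in which eight of ten of the card's barriers lie. The estimate missed by 1.7 kcal/mol, too low; that is about as large as the card's mean error of 2.2 kcal/mol. At the saddle point, C2-C1: between 2.10 Å and 2.29 Å in eight of ten of the card's reactions, 2.20 Å by the card's estimate, 2.07 Å in the calculation; O7-C6: between 2.11 Å and 2.58 Å in eight of ten of the card's reactions, 2.36 Å by the card's estimate, 2.47 Å in the calculation. As judged by how far its bonds have changed, the saddle point is early.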